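I start with the drawing and with what sits at the atoms that react: `COC(=O)C[C:7]#[N+:4][S-:6].C1C[C:3](=[O:1])CCO1>>COC(=O)C[C:7]1=[N:4][S:6][O:1][C:3]12CCOCC2`. As drawn, from left to right, this step is a 1,3-dipolar cycloaddition of a nitrile sulfide to a carbonyl group. This way round is one of two ways in which these two partners could add; calculation alone does not settle which way such partners take in an experiment. The nitrile sulfide carries a methylene group on C7, and that methylene carries a methyl ester, so C7 sits one carbon away from the ester carbonyl. At the other end of the chain is S6, a sulfur with a formal negative charge, bonded to N4 alone. N4 has the formal positive charge and a triple bond to C7. The partner is a ketone in a six-membered ring that also holds an ether oxygen. Its carbonyl carbon C3 has a methylene group on each side, and the ring oxygen lies across the ring from C3, two methylene groups away in either direction. O1 is the carbonyl oxygen, bonded to C3 alone. Two bonds form: C7-C3 joins the two carbons, and S6-O1 joins the sulfur to the carbonyl oxygen. C3-O1 drops to a single bond. C7-N4 is drawn triple on the left and double on the right. The formal charges on N4 and S6 are gone in the product. New in the product is a five-membered ring of C7, N4, S6, O1 and C3. C3 is a spiro centre shared with the six-membered ring, and it bears O1, C7 and its two methylene groups. Barriers from the separated molecules, in electronic energy, in the gas phase, on geometries optimised at B3LYP-D3(BJ)/def2-SVP. This step's barrier reads 15.3 kcal/mol at B3LYP-D3(BJ)/def2-SVP and 20.2 kcal/mol at ωB97M-V/def2-TZVP, a move by +4.9 kcal/mol. The 52 steps of its class computed alike show +3.0 kcal/mol in the median for that change, eight of ten between +2.0 kcal/mol and +4.0 kcal/mol: this step lies over the upper end of that span. For a next step computed alike expect the barrier at ωB97M-V/def2-TZVP within 1.0 kcal/mol of its barrier at B3LYP-D3(BJ)/def2-SVP plus the class's median: it held in eight of ten or more of these steps. Before anything is added, this step's two barriers stand 4.9 kcal/mol apart; after the median is added the sum, 18.3 kcal/mol, stands 1.9 kcal/mol away, outside the allowance. This step does not belong to the 52 steps counted.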